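`CN(C)C(=O)[C:9]#[CH:1].C[S:4][OH:6]`

Start with the groups on the reacting atoms. In the alkyne, C1 is the terminal carbon and carries only its own hydrogen, while C9 carries the carbonyl carbon of the dimethylamide group. In the other molecule, S4 carries a methyl group and is joined to O6, and O6 carries H6. The step as drawn is `CN(C)C(=O)[C:9]#[CH:1].C[S:4][OH:6]>>CN(C)C(=O)[C:9](=[CH2:1])[S@@:4](C)=[O:6]`.

Partner A is `[CH:1]#[C:9]C(=O)N(C)C`, which bears C1 and C9, and partner B is `C[S:4][OH:6]`, which bears H6, S4 and O6.

As drawn, from left to right, this step is a syn addition of a sulfenic acid to an alkyne over five centres, giving the vinyl sulfoxide.

Which bonds have to change? H6 moves from O6 to C1, so O6-H6 breaks and C1-H6 forms. S4 binds to C9, so C9-S4 forms as well. That makes two bonds forming and one breaking, and C1-C9, drawn triple on the left, is drawn double on the right, while S4-O6 goes from single to double.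

How long are these three bonds at the transition state? The optimised structure has C1-H6 at 1.70 Å and C9-S4 at 2.33 Å and O6-H6 at 1.05 Å at the transition state. For scale, the ends of the path offer an O6-H6 distance of 0.97 Å at the reactant end of the path, then a C1-H6 distance of 1.10 Å at the product end of the path and a C9-S4 distance of 1.85 Å.

Lengths of different bonds are hard to set side by side, so a common measure comes next. By bond order is meant the Wiberg bond order in the IAO basis, at B3LYP-D3(BJ)/def2-SVP.

How far has each bond come? Of the two forming bonds, C9-S4 has covered 44% of the way to its product bond order at the transition state, and C1-H6 has covered 19% of the way to its product bond order. For the breaking bond, O6-H6 has covered 19% of the way to its product bond order. Setting the two bonds to the migrating hydrogen side by side, O6-H6 and C1-H6 are about equally far along at the transition state.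

Where between reactant and product does this place the saddle point? On average the three forming and breaking bonds stand at 28% of their change in bond order at the transition state, and the transition state is early.

The energies come next. Unless something else is named, barriers are counted from the complex of the two partners and given in electronic energy, in the gas phase, at M06-2X/def2-TZVP//B3LYP-D3(BJ)/def2-SVP.

Which pairing of frontier orbitals has the narrower gap? The gap from the HOMO of partner A to the LUMO of partner B at B3LYP-D3(BJ)/def2-SVP, 6.8 eV, is larger than the gap from the HOMO of partner B to the LUMO of partner A at B3LYP-D3(BJ)/def2-SVP, 5.2 eV.

What does it cost to bend each partner into shape? The electronic distortion energy of partner A at B3LYP-D3(BJ)/def2-SVP in the gas phase, 17.8 kcal/mol, is larger than that of partner B, 5.3 kcal/mol. Once bent, the partners meet with an electronic interaction energy of -22.1 kcal/mol between the two distorted partners at the transition state at B3LYP-D3(BJ)/def2-SVP in the gas phase.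

How high is the climb to this transition state? The calculation gives a barrier that comes to 15.0 kcal/mol above the complex of the two partners, in electronic energy at M06-2X/def2-TZVP//B3LYP-D3(BJ)/def2-SVP in the gas phase.

And where does the step end? For the whole step, the computed figure is a reaction energy that comes to -22.5 kcal/mol between the minima at the two ends of the path, in electronic energy at M06-2X/def2-TZVP//B3LYP-D3(BJ)/def2-SVP in the gas phase.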